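`CC(C)(C)[C@@H:3]([C:8](=[O:10])[O-:5])[N+:1](=[O:9])[O-:2]`

We have one bond to break on this board and none to make: C8-C3 has to go, as drawn in `CC(C)(C)[C@@H:3]([C:8](=[O:10])[O-:5])[N+:1](=[O:9])[O-:2]>>CC(C)(C)/[CH:3]=[N+:1](\[O-:9])[O-:2].[C:8](=[O:10])=[O:5]`. As drawn, from left to right, this step is a loss of carbon dioxide from a nitroacetate anion.

Let us read the left side slowly. C3 carries a tert-butyl group, one hydrogen, the carboxylate carbon C8 and the nitrogen N1. C8 holds O10 by a double bond and O5 by a single bond, and the negative charge is drawn on O5. N1 bears a formal positive charge, a double bond to O9 and a single bond to O2, which has a negative charge of its own.

On the right side C8 stands apart with O5 and O10 as carbon dioxide, and O5-C8 rises to a double bond. The other fragment keeps C3 and N1. C3-N1 rises to a double bond and N1-O9 drops to a single bond, so O9 and O2 both stand as negative oxygens on a positive nitrogen. O5 and O10 stay on C8, O9 and O2 stay on N1, and the tert-butyl group stays on C3 on both sides of the arrow. The drawing places one net negative charge on each side.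

That much the structures tell us. How the energy runs and where the atoms stand along the way, they leave open. Two conventions go on the board. Energies are given in electronic energy at B3LYP-D3(BJ)/ma-def2-SVP (with p functions on hydrogen) in a conductor-like polarizable continuum model of water and a barrier is counted from the minimum at the reactant end of the path, unless something else is named; the geometries were optimised in that medium too. By bond order is meant the Wiberg bond order in the IAO basis, by charge the IAO charge.

We put a finger on C8-C3: at 27% of the stretch of the path in which the bonds change, the electronic energy at B3LYP-D3(BJ)/ma-def2-SVP (with p functions on hydrogen) in a conductor-like polarizable continuum model of water is 9.6 kcal/mol above the minimum at the reactant end of the path, with C8-C3 at 1.89 Å (bond order 0.64). Where along the stretch does C8-C3 pass the middle of its change in bond order? C8-C3 is half changed at 47% of the stretch of the path in which the bonds change. The path runs in one stage.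

Where does the transition state lie? The transition state comes at 68% of the stretch of the path in which the bonds change. How high does it stand? The calculation finds a barrier of 16.5 kcal/mol above the minimum at the reactant end of the path, in electronic energy at B3LYP-D3(BJ)/ma-def2-SVP (with p functions on hydrogen) in a conductor-like polarizable continuum model of water. Beside it stands a barrier of 19.8 kcal/mol above the minimum at the reactant end of the path, in electronic energy at ωB97M-V/def2-TZVP//B3LYP-D3(BJ)/ma-def2-SVP (with p functions on hydrogen) in a conductor-like polarizable continuum model of water.

How far has the breaking bond C8-C3 moved there? At the transition state the breaking bond stands at 75% of its change in bond order; under 40% counts as early and over 60% as late, so it is late; the per cent of the stretch measures something else, the place on the way. Now the atoms at that saddle point, with C8-C3 once more in view: at 68% of the stretch of the path in which the bonds change, the electronic energy at B3LYP-D3(BJ)/ma-def2-SVP (with p functions on hydrogen) in a conductor-like polarizable continuum model of water is 16.5 kcal/mol above the minimum at the reactant end of the path, with C8-C3 at 2.32 Å (bond order 0.21).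

The path goes on beyond the point at 68% of that stretch: the energy there is still 5.4 kcal/mol above the minimum at the product end of the path. The step carries a reaction energy of 11.1 kcal/mol between the minima at the two ends of the path, in electronic energy at B3LYP-D3(BJ)/ma-def2-SVP (with p functions on hydrogen) in a conductor-like polarizable continuum model of water.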